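Which groups sit on and next to the reacting atoms of `C/[CH:8]=[CH:7]/Cl.C[C:5](=[O:1])[O:4][OH:10]>>C[C@H:8]1[C@H:7](Cl)[O:10]1.C[C:5]([OH:1])=[O:4]`? The step drawn here, read from left to right, is an epoxidation of an alkene by a peracid (the Prilezhaev reaction).

What does each alkene carbon carry? The alkene `C/[CH:8]=[CH:7]/Cl` has two reacting carbons, C8 and C7, joined by a double bond. C8 carries a methyl group and one hydrogen. C7 carries a chlorine atom and one hydrogen. The methyl group and the chlorine atom stand trans across the double bond as drawn.

What surrounds the reacting atoms of the other molecule? In the peracid `C[C:5](=[O:1])[O:4][OH:10]`, C5 carries a methyl group, a double bond to O1 and a single bond to O4. O4 is joined to O10 by the peroxide link, and O10 carries H10.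

Which bonds change at O10? This oxygen passes from the peracid to the alkene. The O10-O4 bond breaks, and the O10-H10 bond breaks as well. On the alkene side, C8-O10 forms and C7-O10 forms, while C8-C7 drops to a single bond.

Where does H10 go? It moves to O1, where the new bond H10-O1 forms. C5-O1 drops to a single bond, and O4-C5 rises to a double bond. The methyl group on C5 takes no part in these changes.

What is new in the products? `C[C@@H:8]1[O:10][C@H:7]1Cl` holds a three-membered ring of C8, C7 and O10, with the methyl group on C8 and the chlorine atom on C7. `C[C:5](=[O:4])[OH:1]` is a carboxylic acid, with the former H10 on O1 and O4 as its carbonyl oxygen.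

Geometries from B3LYP-D3(BJ)/def2-SVP; on them electronic energies in the gas phase, barriers from the separated molecules. This step's barrier is 30.2 kcal/mol at M06-2X/def2-TZVP and 26.5 kcal/mol at ωB97M-V/def2-TZVP: it moves by -3.7 kcal/mol. That move has a median of -3.9 kcal/mol in its class (149 steps computed alike) and runs from -4.4 kcal/mol to -3.1 kcal/mol in eight of ten: this step lies inside that span. The barrier at M06-2X/def2-TZVP with the class's median added came within 0.8 kcal/mol of the barrier at ωB97M-V/def2-TZVP in eight of ten or more of these steps: allow for as much on a next step of the class. For this step the sum is 26.3 kcal/mol and the barrier at ωB97M-V/def2-TZVP 26.5 kcal/mol: 0.2 kcal/mol apart, within the allowance.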